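A: Here is the step the forecaster was handed: `C[C:8](=O)[CH2:3]/[C:2](C)=[N:1]/N>>C[C:8](=O)[N:1](N)[C:2](C)=[CH2:3]`. Its first thought was that the acetyl group should hop from C3 to N1 in one concerted motion, a four-centre shift across three atoms.

B: What does the drawing demand?

A: C8-N1 forms and C3-C8 breaks. C3-C2 rises to a double bond, and C2-N1 drops to a single bond. C8 keeps its methyl group and its oxygen, and N1 keeps its amino group.

B: What would pull the acetyl group over?

A: The forecaster reasoned that the amino group would make N1 a good nucleophile. It expected N1 to attack the electrophilic carbon C8 while the carbonyl oxygen took up negative charge.

B: And the carbon left behind?

A: The forecaster pictured C3 departing as a carbanion-like centre. That charge should spread over C3, C2 and N1.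

B: Does all that make the shift cheap?

A: The forecaster reasoned that a tight four-centre shift would be costly even with these aids.

B: Where on the path would the saddle point sit?

A: The forecaster argued that trading the old bonds for an amide and an enamine would leave the energy roughly balanced. It concluded that the transition state would sit near the middle. Both partial bonds should be long, with C8-N1 the shorter of the two and C3-C8 the longer.

B: Now the calculation. Which atoms make up the ring at the saddle point?

A: C3, C8, N1 and C2, a ring of four atoms, joined C3 to C8, C8 to N1, N1 to C2 and C2 to C3.

B: Begin with the bond that links the acetyl group to C3. How long is it?

A: The optimised structures have a C3-C8 distance of 1.53 Å at the reactant end of the path and a C3-C8 distance of 2.07 Å at the transition state. The forecast of 2.05 Å for C3-C8 came out 0.02 Å too short, which counts as a hit.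

B: And the new bond to N1?

A: The path holds a C8-N1 distance of 1.39 Å at the product end of the path and a C8-N1 distance of 1.60 Å at the transition state. The forecast of 1.85 Å for C8-N1 came out 0.25 Å too long.

B: What bond orders go with those two lengths?

A: The charges are IAO charges and the bond orders are of Wiberg's kind, in the IAO basis, at B3LYP-D3(BJ)/def2-SVP. The two ring bonds at C8 show C8-N1 with a bond order of 0.71 at the transition state and C3-C8 with a bond order of 0.46. The other side of the ring has C3-C2 with a bond order of 1.17 and C2-N1 with a bond order of 1.56.

B: How far has each of the two bonds at C8 come, then?

A: C8-N1 has made 61% of its change in bond order, and C3-C8 has made 53% of its change in bond order. On average the two forming and breaking bonds stand at 57% of their change in bond order. The blind forecast that the transition state would be central holds: the saddle point is central.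

B: Where does the charge sit on the atoms of the ring?

A: The calculation places -0.30 e on C3 at the reactant end of the path and -0.47 e on C3 at the transition state. Next comes -0.19 e on N1 at the reactant end of the path, with -0.04 e on N1 at the transition state. The carbonyl carbon completes the set with 0.40 e on C8 at the reactant end of the path and 0.39 e on C8 at the transition state.

B: That leaves the energy. How high is the pass?

A: The level is ωB97M-V/def2-TZVP//B3LYP-D3(BJ)/def2-SVP in the gas phase and the energies are given in electronic energy, unless something else is named; a barrier is counted from the minimum at the reactant end of the path. For the whole acyl shift the calculation gives a barrier in electronic energy above the minimum at the reactant end of the path at ωB97M-V/def2-TZVP//B3LYP-D3(BJ)/def2-SVP in the gas phase that comes to 52.3 kcal/mol. The blind forecast of 37.0 kcal/mol for the barrier in electronic energy above the minimum at the reactant end of the path at ωB97M-V/def2-TZVP//B3LYP-D3(BJ)/def2-SVP in the gas phase came out 15.3 kcal/mol too low.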